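Student: What happens in this step, `C[S:1]c1ccc(Cl)cc1.C[C:7](=[O:2])[O:3][OH:5]>>C[S@:1](c1ccc(Cl)cc1)=[O:5].C[C:7]([OH:2])=[O:3]`, and how high is its barrier?

Tutor: Start with the neighbours of the reacting atoms, which the drawing gives directly. S1 is the sulfur of `CSc1ccc(Cl)cc1`. It carries two groups, a methyl group and a benzene ring, and it has no bond to oxygen. The ring bears a chlorine on the carbon opposite the one bonded to sulfur.

Now the other molecule, `C[C:7](=[O:2])[O:3][OH:5]`, a peroxy acid. C7 carries a methyl group, the doubly bonded O2 and the singly bonded O3. O3 is joined to O5, and O5 ends the chain with H5. So O5 has exactly two neighbours, O3 and H5.

Next, look at what the two molecules become: `C[S@@:1](=[O:5])c1ccc(Cl)cc1` and `C[C:7](=[O:3])[OH:2]`. S1 still holds its methyl group and its ring, and it now holds O5 as well, drawn with a double bond. Here S1-O5 forms. O5 has parted from both of its old neighbours: O5-O3 breaks and O5-H5 breaks. The former H5 now stands on O2, where H5-O2 forms. At C7 the double bond has changed places: O3-C7 rises to a double bond, and C7-O2 drops to a single bond. The methyl group on C7 stays as it was, and so does the chlorine-bearing ring.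

Count the changes. Two bonds form, two break and two change their order. One oxygen atom has passed from the peroxy acid to sulfur, and what remains of the acid is acetic acid, with its hydrogen on the other oxygen. The drawing lists these changes and gives no sequence for them. How high the step stands is a question for the calculation.

Energies are electronic, at B3LYP-D3(BJ)/def2-SVP; the barrier is counted from the complex of the two partners; each number in a solvent rests on single points at the gas-phase geometries and is set against the gas phase; 0.5 kcal/mol or less counts as about the same. The calculation gives this step a barrier of 17.4 kcal/mol in the gas phase. For acetonitrile, the conductor-like model lowers the barrier by 3.7 kcal/mol; SMD lowers it by 2.1 kcal/mol. For toluene, the conductor-like model lowers the barrier by 1.9 kcal/mol; SMD lowers it by 1.5 kcal/mol. Acetonitrile leaves the barrier 1.8 kcal/mol below where toluene leaves it, both in the conductor-like model. By charge is meant the IAO charge. The named atoms are S1, O5, O3, O2, C7 and H5, and at them S1-O5 and H5-O2 form, O5-H5 and O5-O3 break, O3-C7 rises to a double bond and C7-O2 drops to a single bond. Signs aside, the named atoms bear 0.67 e more charge at the transition state than at the reactant end of the path. Take 100 steps computed alike whose named atoms bear over 0.10 e more charge, signs aside, at the transition state: acetonitrile in the conductor-like model lowers the barrier in 64 of them, leaves it about the same in 20 and raises it in 16; this step is among the 64 with the lower barrier; in SMD acetonitrile lowers this step's barrier.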